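The drawn structures of `O1[C@H:6]([C@@H:4]([C@@H]([C@H]1CO)O)[O:8][C:9](=[O:7])C)n1ccc2cncnc12>>[O:8]=[C:9]([OH:7])C.n1(c2c(cncn2)cc1)[C:6]1=[CH:4][C@H](O)[C@H](O1)CO` put the acetate on C4, bound through O8. The reactant holds a five-membered ring with one ring oxygen. C6, the ring neighbour of C4, carries H6, that ring oxygen and a nitrogen of the fused bicyclic heterocycle; the other ring neighbour of C4 carries a hydroxyl group. Within the acetate, C9 is bonded to the carbonyl oxygen O7 and to O8.

This is a loss of acetic acid from an acetate. The new bond O7-H6 forms, and O8-C4 and C6-H6 break. C9-O7 falls to a single bond, C9-O8 becomes double, and C4-C6 becomes a double bond. In the product, the ring therefore holds a double bond between the carbon bearing the heterocycle and its neighbour. In what follows, GFN2-xTB gave the Wiberg bond orders.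

What separates O8 from C4 at the saddle, and where does H6 stand between C6 and O7? Are the two carbon-oxygen bonds of the acetate alike there? The reference values for the two bonds that break are O8-C4 at 1.43 Å at the reactant end of the path and C6-H6 at 1.09 Å in the path's first minimum. The bond that forms has as its reference O7-H6 at 0.98 Å at the product end of the path. The optimised saddle point shows O7-H6 at 1.33 Å and O8-C4 at 2.02 Å and C6-H6 at 1.29 Å. Its bond orders put O7-H6 with a bond order of 0.35, O8-C4 with a bond order of 0.31 and C6-H6 with a bond order of 0.45. Within the acetate, the structure shows C9-O7 with a bond order of 1.43 and C9-O8 with a bond order of 1.44. The ring bond between the two carbons has C4-C6 with a bond order of 1.30.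

What is the barrier, and where does the step finish in energy? Both energies and geometries come from OrbMol v2, which is a neural network potential. The potential approximates ωB97M-V in def2-TZVPD. A small network taught on like steps at the potential's target DFT level adjusted the electronic energies and left the geometries unchanged. For the energies, the measure is gas-phase electronic energy, from the starting minimum. The calculation gives a 56.5 kcal/mol barrier. For the balance of the step, the computed value is an energy of reaction of -0.1 kcal/mol, from the first minimum to the last, where the products remain together as one complex. The barrier rests on a single starting conformer. The electronic energies contain no zero-point energy, and a hydrogen moves in this step. The drawing leaves out a hydrogen bond from a hydroxyl hydrogen to O8, present at the saddle point and at the end. The drawing leaves out a hydrogen bond from a hydroxyl hydrogen to O7, present at the start. The drawing leaves out a hydrogen bond from the former H6 to a bridging oxygen, present at the end.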